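Begin with what stays the same on both sides of the step: every bond, every ring and every substituent, and one drawing serves for start and end alike. Here it is. `CNC(=O)Nc1cc(Oc2cncc(OC)c2)[c:3]([C@H:2]2[CH2:1][O:6][CH2:7][CH2:4][CH2:5]2)cn1` Read it from the urea end. A methyl urea sits on a pyridine ring, that ring carries an oxygen bridge to a methoxypyridine, and its carbon C3 holds the saturated ring through the bond C3-C2. What moves, then? What happens here is a tetrahydropyran ring moving out of its chair. Follow the atoms round: C2 is bonded to C1, C1 to the ring oxygen O6, O6 to C7, C7 to C4, C4 to C5, and C5 back to C2. That loop of six atoms is the moving part, and the arms on the pyridine rings ride along with it. Energies and coordinates are those of OrbMol v2, which is a neural network potential. How does the substituent sit at the outset? In the chair, C3 on C2 is equatorial. Keep that picture in mind while you hear the forecast, made from the drawing alone.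

The forecaster began from the parent oxygen ring and judged that its path from chair to twist-boat cost a little less at the top than in cyclohexane, because the shorter carbon-oxygen bonds and the bare oxygen eased some eclipsing. The forecaster noted that the pyridine on C2 began equatorial, which made the start a relaxed chair with no axial penalty. The path, the forecaster reasoned, would choose a twist-boat in which that group stayed pseudo-equatorial, sparing the end a flagpole clash. If the flattening near the top fell around C2, the forecaster thought, the aryl group's contacts would tighten, the more as the neighbouring aryloxy group restricted its rotation, and that would add a little to the barrier. The remote urea and methoxypyridine arms were judged to do little, perhaps a faint gain or loss as the aryloxy ring folded against the saturated ring. For the end, the forecaster settled near the parent value, with a small addition for gauche contacts at C2.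

Now turn to the calculation. The potential imitates ωB97M-V in def2-TZVPD. The ring begins as a chair and ends as a boat-like form. What does the ring's pucker do along the way? The total pucker of the ring reads 0.56 Å at the top of the barrier, against 0.57 Å in the chair and 0.77 Å in the boat-like form. Next, put energies on that path. Barriers start from the starting form, in gas-phase electronic energy. The step costs a barrier of 10.0 kcal/mol. The path started from a single initial conformer. Where does the step leave you? The end lies 5.9 kcal/mol above the start. The ledger closes with 4.1 kcal/mol for the reverse step. Does the ring reach the other chair here? This is the first leg of a ring inversion; the way on to the other chair was not computed. How did the forecast fare? The guess of 10.8 kcal/mol for the barrier ended up 0.8 kcal/mol too high. The guess for the end minus the start, 5.8 kcal/mol, ended up 0.1 kcal/mol too low.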